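Come with me to the reactant end of the path, where every bond is exactly as you see it drawn. You have two molecules in front of you, `CC(=O)C=[N+]=[N-]` and `FC(F)(F)C#CC(F)(F)F`, and the whole change, with labels on the reacting atoms, is `CC(=O)[CH:4]=[N+:5]=[N-:1].FC(F)(F)[C:3]#[C:9]C(F)(F)F>>CC(=O)[C@H:4]1[N:5]=[N:1][C:9](C(F)(F)F)=[C:3]1C(F)(F)F`.

The step drawn here, read from left to right, is a 1,3-dipolar cycloaddition of a diazo compound to an alkyne.

Take the left-hand molecule. C4 carries a hydrogen and a carbonyl group with its methyl, C4 is double-bonded to N5, and N5 is double-bonded to N1. N5 carries the formal positive charge and N1 the formal negative one. Now the other molecule: C3 and C9 are joined by a triple bond, and each of them carries a trifluoromethyl group.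

Compare the two sides of the arrow. C4-C3 forms and N1-C9 forms, so two new bonds appear. The drawn product holds a ring of five atoms: C4, N5, N1, C9 and C3, in that sequence around the ring. C4-N5 drops to a single bond. C3-C9, triple on the left, is a double bond on the right. N5-N1 is drawn double on both sides, and in the product neither N5 nor N1 carries a formal charge. C4 has four different neighbours there: a hydrogen, the carbonyl carbon, N5 and C3.

Two conventions come next. For the energies, the setting, unless another is named: electronic energy, B3LYP-D3(BJ)/def2-SVP, the gas phase, with a barrier measured from the complex of the two partners. For the bonds, the bond orders are of Wiberg's kind, in the IAO basis.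

Now walk along the path with me, and keep your eyes on C4-C3 and N1-C9. Where does the transition state lie? The transition state lies at 37% of the stretch of the path in which the bonds change. At that spot, look at the pairs C4 and C3, N1 and C9: at 37% of the stretch of the path in which the bonds change, the electronic energy at B3LYP-D3(BJ)/def2-SVP in the gas phase is 13.8 kcal/mol above the complex of the two partners, with C4-C3 at 2.23 Å (bond order 0.30), N1-C9 at 2.28 Å (0.25).

At the transition state the reacting atoms form a ring of five atoms. Its shape is s-trans: the carbonyl group on C4 has its oxygen on the side of its bond to C4 away from the double bond C4-N5.

How high is that transition state? The calculation gives a barrier that comes to 13.8 kcal/mol in electronic energy above the complex of the two partners at B3LYP-D3(BJ)/def2-SVP in the gas phase, and beside it stands a barrier that comes to 14.7 kcal/mol in electronic energy above the complex of the two partners at ωB97M-V/def2-TZVP//B3LYP-D3(BJ)/def2-SVP in the gas phase.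

How far have the two forming bonds come at the transition state? The two forming bonds have made 26% of their change in bond order at the transition state, on average: by that measure (under 40% early, over 60% late) it is early; where it lies on the way, in per cent of the stretch, is another measure.

The path has a single stage.

Go on along the path and look at C4-C3 and N1-C9 again: at 98% of the stretch of the path in which the bonds change, the electronic energy at B3LYP-D3(BJ)/def2-SVP in the gas phase is 29.8 kcal/mol below the complex of the two partners, with C4-C3 at 1.54 Å (bond order 0.98), N1-C9 at 1.53 Å (1.01).

The path goes on beyond the point at 98% of that stretch: the energy there is still 14.6 kcal/mol above the minimum at the product end of the path. The calculation puts the whole step at a reaction energy that comes to -44.4 kcal/mol in electronic energy between the minima at the two ends of the path at B3LYP-D3(BJ)/def2-SVP in the gas phase.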